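`c1ccc([N-:8][N+:5]#[CH:9])cc1.FC(F)C[C:4]#[CH:3]`

N8 carries the phenyl group and a negative formal charge, and its neighbour N5 carries a positive formal charge. N5 is triply bonded to C9, a carbon that bears one hydrogen and no other group. On the other partner, C3 is the terminal alkyne carbon with its hydrogen, while C4 carries the side chain. A methylene group stands between C4 and the difluoromethyl group. The reaction as drawn is `c1ccc([N-:8][N+:5]#[CH:9])cc1.FC(F)C[C:4]#[CH:3]>>FC(F)C[c:4]1[n:8](-c2ccccc2)[n:5][cH:9][cH:3]1`. The step drawn here, read from left to right, is a 1,3-dipolar cycloaddition of a nitrile imine to an alkyne. Two bonds form, C9-C3 and N8-C4, and they close a five-membered ring that holds C3, C4, N8, N5 and C9. In that ring the phenyl-bearing N8 stands beside C4, the carbon with the side chain.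

From these structures the forecaster reasoned that the phenyl group on N8 stabilises the dipole somewhat, and that this costs a little at the transition state. The forecaster thought the difluoromethyl group should act only inductively, and that it should help the nucleophilic end of the dipole mildly. The forecaster judged that nitrile imines are reactive dipoles, so the dipole should add readily to the alkyne. The forecaster reasoned that the change from a triple bond and a cumulated dipole to the new ring should be strongly exothermic.

The height of the climb is the first question for the calculation. For all that comes next, the level is ωB97M-V/def2-TZVP//B3LYP-D3(BJ)/def2-SVP in the gas phase, the energies are given in electronic energy and a barrier is counted from the separated molecules, unless something else is named. The climb to the saddle point comes out as a barrier that comes to 7.1 kcal/mol above the separated molecules, in electronic energy at ωB97M-V/def2-TZVP//B3LYP-D3(BJ)/def2-SVP in the gas phase. The blind forecast of 12.0 kcal/mol for the barrier in electronic energy above the separated molecules at ωB97M-V/def2-TZVP//B3LYP-D3(BJ)/def2-SVP in the gas phase lies 4.9 kcal/mol over the calculated value.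

The two partners also meet in a complex on the way to the saddle point, and this complex offers a second place to start the count. The second count gives a barrier that comes to 12.3 kcal/mol above the complex of the two partners, in electronic energy at ωB97M-V/def2-TZVP//B3LYP-D3(BJ)/def2-SVP in the gas phase. Between the two zeros, counted from the complex of the two partners the barrier in electronic energy at B3LYP-D3(BJ)/def2-SVP in the gas phase is 6.2 kcal/mol higher than counted from the separated molecules. One caution: in a basis of this size each partner borrows the other's basis functions once the two are close, which lowers the complex and the transition state by a few kcal/mol against the separated molecules (basis-set superposition).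

The level of theory is the next thing to vary, with the structures held fixed. One set of structures, the saddle point and the minima on both sides as optimised at B3LYP-D3(BJ)/def2-SVP, gives a barrier in electronic energy above the separated molecules in the gas phase of 3.5 kcal/mol at B3LYP-D3(BJ)/def2-SVP, 5.3 kcal/mol at M06-2X/6-31G(d), 3.2 kcal/mol at PBE0-D3(BJ)/def2-SVP, 6.7 kcal/mol at ωB97X-D/6-311+G(d,p) and 7.1 kcal/mol at ωB97M-V/def2-TZVP. Taken one by one, in electronic energy in the gas phase, the change from B3LYP-D3(BJ)/def2-SVP to M06-2X/6-31G(d)//B3LYP-D3(BJ)/def2-SVP raises the barrier, counted from the separated molecules, by 1.8 kcal/mol. Next, in electronic energy in the gas phase, the change from B3LYP-D3(BJ)/def2-SVP to PBE0-D3(BJ)/def2-SVP//B3LYP-D3(BJ)/def2-SVP moves the barrier, counted from the separated molecules, by 0.3 kcal/mol: the two values count as about the same. The third comparison is this: in electronic energy in the gas phase, the change from B3LYP-D3(BJ)/def2-SVP to ωB97X-D/6-311+G(d,p)//B3LYP-D3(BJ)/def2-SVP raises the barrier, counted from the separated molecules, by 3.2 kcal/mol.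

The path then ends in the ring. The step shows a reaction energy that comes to -104.6 kcal/mol between the minima at the two ends of the path, in electronic energy at ωB97M-V/def2-TZVP//B3LYP-D3(BJ)/def2-SVP in the gas phase. It also shows a reaction energy that comes to -101.7 kcal/mol between the minima at the two ends of the path, in electronic energy at B3LYP-D3(BJ)/def2-SVP in the gas phase. The two sides show a reaction energy that comes to -110.0 kcal/mol between the separate, relaxed molecules of the two sides, in electronic energy at ωB97M-V/def2-TZVP//B3LYP-D3(BJ)/def2-SVP in the gas phase. The blind forecast of -75.0 kcal/mol for the reaction energy in electronic energy between the separate, relaxed molecules of the two sides at ωB97M-V/def2-TZVP//B3LYP-D3(BJ)/def2-SVP in the gas phase lies 35.0 kcal/mol over the calculated value.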